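Groups on the reacting atoms, straight off the drawing. In the diazo compound `CC(=O)[CH:8]=[N+:2]=[N-:9]`, C8 carries one hydrogen and an acetyl group, attached through its carbonyl carbon, and the chain runs on from C8 through N2 to the terminal N9. N2 has the formal plus charge, N9 the formal minus. In the thiocarbonyl compound `COC[CH:5]=[S:4]`, C5 is double-bonded to S4 and carries one hydrogen and a methoxymethyl group, whose methylene is the atom next to C5. The product is `COC[C@@H:5]1[N:9]=[N:2][C@H:8](C(C)=O)[S:4]1`, a neutral five-membered ring of one sulfur, two nitrogens and two carbons. As drawn, from left to right, this step is a 1,3-dipolar cycloaddition of a diazo compound to a thiocarbonyl group.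

Two bonds form: C8-S4 joins the carbon end of the diazo unit to sulfur, and N9-C5 joins its terminal nitrogen to the thiocarbonyl carbon. No bond is lost outright in the drawing. C8-N2 drops to a single bond, and S4-C5 drops to a single bond. In the ring, S4 stands between C5 and C8, and N2 and N9 are doubly bonded to each other, with no formal charge left on either. C8 now holds S4, N2, its hydrogen and the acetyl group; C5 holds S4, N9, its hydrogen and the methoxymethyl group. Each of these two carbons is drawn as a stereocentre.

Reaction energies are differences between the separate, relaxed molecules of the two sides; the comparison is of electronic energies in the gas phase; the geometries come from B3LYP-D3(BJ)/def2-SVP and stay the same at both levels. For this step the calculation gives a reaction energy of -25.6 kcal/mol at B3LYP-D3(BJ)/def2-SVP and of -21.0 kcal/mol at B3LYP-D3(BJ)/def2-TZVP, a shift of +4.6 kcal/mol. Among the 71 steps counted for this class, the shift has its median at +3.5 kcal/mol; +2.7 kcal/mol to +4.6 kcal/mol holds eight of ten; this step, one of those counted, lies at the upper end of that span. As to a further step of the class, the class's rule gives its reaction energy at B3LYP-D3(BJ)/def2-TZVP as the one at B3LYP-D3(BJ)/def2-SVP plus 3.5 kcal/mol; the margin is 1.1 kcal/mol, as far as that span reaches from the median; such a margin covers the move from one level to the other and says nothing of the error left at the second. On this step: -25.6 kcal/mol plus 3.5 kcal/mol gives -22.1 kcal/mol, where B3LYP-D3(BJ)/def2-TZVP gives -21.0 kcal/mol; the difference, 1.1 kcal/mol, is inside the margin. For steps of this kind the more reliable ωB97M-V/def2-TZVP puts the reaction energy about 9 kcal/mol lower than B3LYP-D3(BJ)/def2-TZVP does, which would make it about -30 kcal/mol for this step.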